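Notes for later on this step, with the reaction as drawn up front: `[Cl:5][C:6][Cl:4].CC(C)(C)OC(C)(C)[C:8]#[CH:3]>>CC(C)(C)OC(C)(C)[C:8]1=[CH:3][C@@:6]1([Cl:5])[Cl:4]`.

Groups at the reacting atoms: C3 carries one hydrogen and nothing else beyond the alkyne. C8 carries a quaternary carbon, and that carbon bears two methyl groups and the oxygen of a tert-butyl ether. The oxygen therefore stands two bonds away from C8. C6 carries two chlorines, Cl4 and Cl5, and has no other neighbour in the carbene.

As drawn, from left to right, this step is an addition of a singlet carbene to an alkyne (a cyclopropene forms).

Now the molecules one by one. `[Cl:5][C:6][Cl:4]` is the carbene: three atoms, C6 in the middle, a chlorine on each side, and no further bond at C6 as drawn. `[CH:3]#[C:8]C(C)(C)OC(C)(C)C` is a terminal alkyne with its triple bond between C3 and C8. The rest of it is the side chain: the quaternary carbon with its two methyl groups, the ether oxygen, then the tert-butyl group. `CC(C)(C)OC(C)(C)[C:8]1=[CH:3][C:6]1([Cl:5])[Cl:4]` is the cyclopropene, and C3, C6 and C8 make up its three-membered ring.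

Two bonds form, C6-C3 and C6-C8, and both end at the same carbon, C6. None breaks as drawn. C3-C8 is drawn triple in the alkyne and double in the product. C6 goes from two neighbours to four: Cl4, Cl5, C3 and C8. The chlorines stay on C6, each drawn with a single bond on both sides of the arrow. C3 keeps its hydrogen and C8 keeps the side chain. No atom of that chain takes part in a bond change as drawn, and no hydrogen moves. In the product C3 is bonded to C8, C6 and its hydrogen, while C8 is bonded to C3, C6 and the quaternary carbon. The two alkyne carbons differ as drawn, one bearing hydrogen and the other the side chain, so C6-C3 and C6-C8 are two different bonds. Neither partner bears a formal charge as drawn, and neither does the product. Every atom of both partners ends up in the one product.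

At B3LYP-D3(BJ)/def2-SVP in the gas phase: electronic energies, counted from the complex of the two partners; a bond's progress is the share made of its change in Wiberg bond order between the path's two ends. 3.7 kcal/mol is the barrier, -70.4 kcal/mol the reaction energy. The saddle point has C6-C3 at 2.55 Å (bond order 0.26) and C6-C8 at 2.19 Å (bond order 0.26). On the mean the two forming bonds have come 24% of their way at the saddle point; the 83 steps of its class computed alike show a median of 25%, eight of ten between 19% and 36%: this step lies inside that span. Up to a reaction energy of -66.5 kcal/mol, their median, these steps make up the more downhill half, with saddle points at a median of 25%; the other half at 28%: in this class the bonds have come less far at the saddle points of the more downhill steps; this step is of the more downhill half. Three classes computed alike, in the order of their median reaction energies, each with that median and with the median of how far the bonds have come at its saddle points: this step's class, 83 steps: -66.5 kcal/mol, 25%; a 1,3-dipolar cycloaddition of an azide to an alkene, 468 steps: -20.4 kcal/mol, 35%; a Chugaev elimination, 61 steps: +3.3 kcal/mol, 45%. In this step's class the bonds have come within 11 points of the class's median in eight of ten or more of the steps: so much to allow for on a next step of the class; less far the more downhill that next step is.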